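`O=[C:2]=[CH:4]Br.c1csc([CH:3]=[O:7])c1`

How does a ketene carrying bromine join an aldehyde into a four-membered ring, and how high is the barrier on the way?

Two bonds have to form, C4-C3 and C2-O7, in the reaction `O=[C:2]=[CH:4]Br.c1csc([CH:3]=[O:7])c1>>O=[C:2]1[C@H:4](Br)[C@@H:3](c2cccs2)[O:7]1`. Nothing has to be cut outright: C4-C2 drops to a single bond, and C3-O7 drops to a single bond.

Let us read the two partners in turn. In the ketene `O=[C:2]=[CH:4]Br`, C2 stands between two double bonds, one to the oxygen that stays outside the new ring and one to C4. C4 carries the bromine and one hydrogen. In the aldehyde `[O:7]=[CH:3]c1cccs1`, C3 carries one hydrogen and the thiophene ring, and it is doubly bonded to O7.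

Each partner therefore brings one double bond to the step, C4-C2 from the ketene and C3-O7 from the aldehyde. Now pair up the ends. C4 of the ketene joins C3 of the aldehyde, and O7 of the aldehyde joins C2 of the ketene. Count the neighbours to check this. C4 starts with three, C2, the bromine and the hydrogen, and C3 makes a fourth. C3 also ends with four: its hydrogen, the thiophene ring, O7 and C4. O7 starts with one neighbour and ends with two.

Follow the ring round in the product `O=[C:2]1[O:7][C@H:3](c2cccs2)[C@H:4]1Br`: C2 to C4, C4 to C3, C3 to O7, and O7 back to C2. That is a four-membered ring of three carbons and one oxygen. C2 keeps its outer oxygen as a carbonyl group, so the product is a lactone. The bromine stays on C4, and the thiophene ring stays on C3 and takes part in none of the bond changes. As drawn, C3 and C4 are both stereocentres.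

All of this is one step, from the two partners to the ring, over one saddle point. What remains is the height of that saddle point.

No structure was relaxed in a solvent: each number there rests on single points at the gas-phase geometries and is set against the gas phase; energies are electronic, at B3LYP-D3(BJ)/def2-SVP, the barrier counted from the complex of the two partners; 0.5 kcal/mol or less counts as about the same.

For this step the calculation finds a barrier of 16.8 kcal/mol in the gas phase.

With the conductor-like model, acetonitrile lowers the barrier by 5.5 kcal/mol; toluene lowers it by 2.7 kcal/mol.

With SMD, acetonitrile lowers the barrier by 5.8 kcal/mol; toluene lowers it by 2.8 kcal/mol.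

For each solvent the two continuum models, the conductor-like one and SMD, give barriers within 0.5 kcal/mol of each other.

The charges are IAO charges.

The labelled atoms are C2 and C4 of the ketene and C3 and O7 of the aldehyde, where C4-C3 and C2-O7 form and C4-C2 and C3-O7 each drop to a single bond.

Signs aside, the labelled atoms bear 0.18 e less charge at the transition state than at the reactant end of the path.

Of every 100 steps computed alike whose labelled atoms bear over 0.10 e less charge, signs aside, at the transition state, acetonitrile in the conductor-like model lowers the barrier in 31, leaves it about the same in 36 and raises it in 33: this step is one of the 31 with the lower barrier; in SMD acetonitrile lowers this step's barrier.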